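The bonds to be made and broken stand in the labelled reaction `C[S@@:6](=[O:4])[S:5][CH2:8]c1ccccc1F>>C[S:6][OH:4].Fc1ccccc1[CH:8]=[S:5]`: H8-O4 forms, while H8-C8 and S5-S6 break. As drawn, from left to right, this step is a syn elimination of a thiosulfinate over five centres, giving a thiocarbonyl compound and a sulfenic acid. The reactant `C[S@@:6](=[O:4])[S:5][CH2:8]c1ccccc1F` has a sulfur, S6, that carries a methyl group, a double bond to O4 and a single bond to S5, and it is drawn as a defined stereocentre. S5 links S6 to C8, a methylene carbon that bears H8, one further hydrogen and a phenyl ring. That phenyl ring has a fluorine on the carbon next to the one bonded to C8. H8 passes from C8 to O4, and at the saddle point the reacting atoms H8, O4, S6, S5 and C8 form a ring of five atoms. S6-O4 drops to a single bond, and C8-S5 rises to a double bond. The sulfenic acid `C[S:6][OH:4]` has S6 with two neighbours, the methyl carbon and O4. The thiocarbonyl compound `Fc1ccccc1[CH:8]=[S:5]` has S5 as a terminal atom, with C8 as its one partner. No structure was relaxed in a solvent model: each such model acts on the gas-phase geometries as they are; every barrier is taken from the reactant at its lowest located minimum; all barriers rest on electronic energies from B3LYP-D3(BJ)/def2-SVP. For this step the calculation gives a barrier of 14.1 kcal/mol in the gas phase and of 15.4 kcal/mol in a conductor-like polarizable continuum model of acetonitrile; that makes a shift of +1.3 kcal/mol. Looking at all 89 counted steps of this class, eight of ten shifts lie from +0.1 kcal/mol to +1.5 kcal/mol, around a median of +0.9 kcal/mol; this step is one of the counted; it lies within that span. As for a further step of this class, the estimate of the barrier in the conductor-like model of acetonitrile is the value in the gas phase plus 0.9 kcal/mol, in most cases within 0.8 kcal/mol, the span's greatest distance from the median; what the margin covers is the shift's spread among the counted steps, not a model's error; with 0.8 kcal/mol of margin on 0.9 kcal/mol, eight cases of ten share the sign of the shift, while its size runs from +0.1 kcal/mol to +1.5 kcal/mol. On the present step 14.1 kcal/mol plus 0.9 kcal/mol comes out at 15.0 kcal/mol; the calculation in the conductor-like model of acetonitrile gives 15.4 kcal/mol, so that 0.4 kcal/mol lies between the two, inside the margin; had nothing been added, 1.3 kcal/mol would lie between the two.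

How often such an estimate holds was counted on some computed cases of the class; for further cases it may hold less often.

A basis as small as def2-SVP describes oxidised sulfur poorly. With the geometries unchanged, a better level, ωB97M-V/def2-TZVP, gives this step a gas-phase barrier of 25.9 kcal/mol.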